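Student: When someone quotes "the barrier" for this step, which number do they mean?

Tutor: Start with the bonds in `Fc1c(F)c(F)c([C:9]2=[CH:5][CH:1]=[CH:8][C@H:3]2[SiH3:7])c(F)c1F>>Fc1c(F)c(F)c([C:9]2=[CH:3][C@H:8]([SiH3:7])[CH:1]=[CH:5]2)c(F)c1F`: Si7-C8 forms and Si7-C3 breaks. The silyl group stands on C3 on the left of the arrow and on C8 on the right, and C3 and C8 are neighbours in the ring. The double bonds of the ring move as well: C3-C9 rises to a double bond, C1-C5 rises to a double bond, C8-C1 drops to a single bond and C5-C9 drops to a single bond. The five-membered ring carries a pentafluorophenyl group and stays closed on both sides. The step drawn here, read from left to right, is a [1,5]-sigmatropic shift of a silyl group around a cyclopentadiene ring.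

Two questions are open. How high is the saddle point between these two structures? And how many correct answers does that question have, once you choose a kind of energy and a point from which to count?

One convention comes first: unless something else is named, an energy here is an electronic energy at ωB97M-V/def2-TZVP on geometries from B3LYP-D3(BJ)/def2-SVP in the gas phase, and a barrier is counted from the reactant at its lowest located minimum. On that footing the calculation finds a barrier of 12.7 kcal/mol in electronic energy above the reactant at its lowest located minimum at ωB97M-V/def2-TZVP//B3LYP-D3(BJ)/def2-SVP in the gas phase.

Now walk through the kinds of energy, beginning from that bare electronic energy. Next in line is a barrier of 12.4 kcal/mol in electronic energy with zero-point energy above the reactant at its lowest located minimum at ωB97M-V/def2-TZVP//B3LYP-D3(BJ)/def2-SVP in the gas phase. Going from electronic energy to electronic energy with zero-point energy at B3LYP-D3(BJ)/def2-SVP in the gas phase moves the barrier, counted from the reactant at its lowest located minimum, by 0.4 kcal/mol, which counts as about the same. Enthalpy comes after it, with a barrier of 12.0 kcal/mol in enthalpy above the reactant at its lowest located minimum at ωB97M-V/def2-TZVP//B3LYP-D3(BJ)/def2-SVP in the gas phase. Going from electronic energy to enthalpy at B3LYP-D3(BJ)/def2-SVP in the gas phase moves the barrier, counted from the reactant at its lowest located minimum, by 0.7 kcal/mol, which counts as about the same.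

The free energy of activation is the difference in Gibbs free energy between the transition state and the reactant, the quantity that enters a rate constant. With harmonic vibrations, the step has a barrier of 12.8 kcal/mol in free energy (harmonic, 1 atm) above the reactant at its lowest located minimum at ωB97M-V/def2-TZVP//B3LYP-D3(BJ)/def2-SVP in the gas phase. Give the low modes their own treatment and you arrive at a barrier of 12.8 kcal/mol in free energy (low modes after Grimme, 1 atm) above the reactant at its lowest located minimum at ωB97M-V/def2-TZVP//B3LYP-D3(BJ)/def2-SVP in the gas phase. Going from electronic energy to free energy (low modes after Grimme, 1 atm) at B3LYP-D3(BJ)/def2-SVP in the gas phase moves the barrier, counted from the reactant at its lowest located minimum, by 0.0 kcal/mol, which counts as about the same. The standard state is the remaining choice. For the harmonic treatment, that choice yields a barrier of 12.8 kcal/mol in free energy (harmonic, 1 M) above the reactant at its lowest located minimum at ωB97M-V/def2-TZVP//B3LYP-D3(BJ)/def2-SVP in the gas phase. For the treatment of low modes, it yields a barrier of 12.8 kcal/mol in free energy (low modes after Grimme, 1 M) above the reactant at its lowest located minimum at ωB97M-V/def2-TZVP//B3LYP-D3(BJ)/def2-SVP in the gas phase.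

From where is all this counted? One molecule reacts here, with no partner to separate from. The count has a second starting point as well, and from it the calculation shows a barrier of 12.7 kcal/mol in electronic energy above the minimum at the reactant end of the path at ωB97M-V/def2-TZVP//B3LYP-D3(BJ)/def2-SVP in the gas phase.

And where does the step lead? The step shows a reaction energy in electronic energy between the minima at the two ends of the path at B3LYP-D3(BJ)/def2-SVP in the gas phase that comes to 2.2 kcal/mol. It also shows a reaction energy in electronic energy between the minima at the two ends of the path at ωB97M-V/def2-TZVP//B3LYP-D3(BJ)/def2-SVP in the gas phase that comes to 0.8 kcal/mol.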